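`C(#C[C@@H:7](c1ccc(cc1)Cl)[N:6]1[CH2:4][CH2:5][C@@H:2]([CH2:3][C@@H:9]1[c:1]1ccc(cc1)C(F)(F)F)[CH2:8]C(O)=O)C(C)C`

A: Every bond stays in place across this step, and the stereocentres at C2, C7 and C9 keep their hands; start and end are drawn alike: `C(#C[C@@H:7](c1ccc(cc1)Cl)[N:6]1[CH2:4][CH2:5][C@@H:2]([CH2:3][C@@H:9]1[c:1]1ccc(cc1)C(F)(F)F)[CH2:8]C(O)=O)C(C)C`

B: What happens here is a piperidine ring leaving its chair.

A: Read the ring as C4-C5-C2-C3-C9-N6, with N6 bonded back to C4. Everything that folds belongs to that loop.

B: Where do the geometries come from?

A: The neural network potential OrbMol v2 gave both energies and geometries.

B: What hangs on the ring?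

A: C2 carries C8, a methylene group that leads on to a carboxylic acid. C9 carries C1, a carbon of a benzene ring with a trifluoromethyl group at the opposite corner. N6 carries C7, which holds a chlorophenyl ring and an alkyne ending in an isopropyl group. C3, C4 and C5 carry hydrogen alone.

B: C9 and N6 are neighbours, then, and their aryl-bearing arms start from adjacent ring atoms. The drawing fixes the hands but leaves the ring's shape open. Which way do these arms point at the start?

A: The chair is the one in which C8 on C2 is equatorial, C1 on C9 is equatorial and C7 on N6 is equatorial.

B: Where does the ring go from there?

A: The two minima are a chair and a boat-like form.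

B: How deep is the fold along the way?

A: At the saddle point the total pucker of the ring comes to 0.60 Å; it is 0.58 Å in the chair and 0.71 Å in the boat-like form.

B: Does N6 take part in the motion?

A: The total of the bond angles around N6 moves from about 335° through 347° in the transition state to about 345°.

B: What does the step cost?

A: Gas-phase electronic energy is meant, measured from the starting minimum, unless said otherwise.

B: The path takes a climb of 10.1 kcal/mol in electronic energy to the saddle point, with 10.1 kcal/mol as the free energy of activation at 298 K (low modes treated after Grimme) beside it.

A: The path began from a single starting conformer.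

B: Where does the path end?

A: The second minimum sits 7.2 kcal/mol above the first in electronic energy. In free energy at 298 K, the end minus the start is 7.5 kcal/mol.

B: What does the return ask?

A: It takes 2.9 kcal/mol in electronic energy for the reverse step.

B: What stands behind these energies?

A: The potential imitates ωB97M-V/def2-TZVPD.

B: Is this the whole inversion?

A: This is the first leg of a ring inversion; the way on to the other chair was not computed.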